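Exam question: in the step `CC[C:7](C)=[N+:2]=[N-:1].CO[CH:6]=[CH2:8]>>CC[C@@:7]1(C)[N:2]=[N:1][CH2:8][C@H:6]1OC`, which bonds change, and how far does the barrier differ from one calculation to the next?

The ring of the reacting atoms at the saddle point has five members: C7, N2, N1, C8 and C6. Three of them come from the diazo compound `CC[C:7](C)=[N+:2]=[N-:1]`. C7 is its carbon end and carries a methyl and an ethyl group; N2 is the inner nitrogen with the formal positive charge, and N1 is the terminal nitrogen with the formal negative charge. The other two come from methyl vinyl ether `[CH2:8]=[CH:6]OC`. C6 is the alkene carbon that bears the methoxy group, and C8 is its methylene end.

The product `CC[C@@:7]1(C)[N:2]=[N:1][CH2:8][C@H:6]1OC` tells how the two molecules join: C7 is bonded to C6, and N1 is bonded to C8. So C7-C6 forms and N1-C8 forms, two new bonds in the same step. C7-N2 drops to a single bond, and C6-C8 drops to a single bond. N2-N1 is drawn double on both sides of the arrow. The drawn product is a five-membered ring that runs C7, N2, N1, C8, C6 and closes at C7. The methoxy group stands on C6, next to C7, and C8 stands between C6 and N1. No atom leaves: the product holds every atom of the two reactants. C7 and C6 are stereocentres in the product as drawn. C7 bears the methyl and ethyl groups beside its two ring bonds, and C6 bears a hydrogen and the methoxy group beside its two ring bonds.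

Each number in a solvent rests on single points at the gas-phase geometries, in electronic energy at B3LYP-D3(BJ)/def2-SVP, and is set against the gas phase; the barrier is counted from the complex of the two partners; up to 0.5 kcal/mol counts as about the same. In the calculation, the step has a barrier of 19.5 kcal/mol in the gas phase. With the conductor-like model, acetonitrile lowers the barrier by 0.1 kcal/mol; toluene leaves it unchanged to the tenth of a kcal/mol: both count as about the same as in the gas phase. With SMD, acetonitrile lowers the barrier by 0.1 kcal/mol; toluene lowers it by 0.1 kcal/mol: both count as about the same as in the gas phase. For each solvent the two continuum models, the conductor-like one and SMD, give barriers within 0.5 kcal/mol of each other. Charges are IAO charges. The labelled atoms are C7, N2 and N1 of the diazo compound and C6 and C8 of the ether, and at them C7-C6 and N1-C8 form, C7-N2 and C6-C8 drop to a single bond, and N2-N1 is drawn double on both sides. At the transition state the labelled atoms bear 0.30 e less charge, signs aside, than at the reactant end of the path. In every 100 steps computed alike whose labelled atoms bear over 0.10 e less charge, signs aside, at the transition state, acetonitrile in the conductor-like model lowers the barrier in 31, raises it in 34 and leaves it about the same in 35: this step belongs to the 35 with about the same barrier; in SMD acetonitrile leaves this step's barrier about the same.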